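Take one member as drawn and ask what stands on each reacting atom: `C/[N:9]=[C:7](\C1CC1)[N-:6][N+:2]#[C:8]c1cccc([N+](=O)[O-])c1>>C[n:9]1[c:7](C2CC2)[n:6][n:2][c:8]1-c1cccc([N+](=O)[O-])c1`. Read the left side atom by atom. N9 carries a methyl group and is doubly bonded to C7. C7 carries a cyclopropyl group and is singly bonded to N6, which bears a formal negative charge. N6 is bonded to N2, which bears a formal positive charge, and N2 is triply bonded to C8. C8 carries the 3-nitrophenyl group. The right side of the drawing holds a five-membered ring. As drawn, one bond forms, C8-N9, and none breaks.

What has to be known about the other members? The methyl group on N9 and the cyclopropyl group on C7 stay the same throughout. The varied group stands on C8, the atom that takes up the new bond. Eight members carry a substituted phenyl ring there, as in `C/N=C(/[N-][N+]#Cc1ccc(Cl)cc1)C1CC1`. One carries a saturated carbon with two methoxy groups, the dimethoxymethyl member, `C/N=C(/[N-][N+]#CC(OC)OC)C1CC1`.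

The eight ring-bearing members can be sorted by the place of their substituents. The 3-nitrophenyl, 3-chlorophenyl and 3,5-difluorophenyl groups have them two ring bonds away from the carbon attached to C8. The 4-nitrophenyl, 4-chlorophenyl and 4-bromophenyl groups have theirs on the ring atom opposite that carbon. The 2-chlorophenyl group has its chlorine on a ring atom directly beside that carbon, `C/N=C(/[N-][N+]#Cc1ccccc1Cl)C1CC1`. The pentafluorophenyl group has fluorine on every free ring position, `C/N=C(/[N-][N+]#Cc1c(F)c(F)c(F)c(F)c1F)C1CC1`.

A sceptic wants to know whether any of these differences shows up in the climb to the saddle point. One convention covers what comes: unless something else is named, an energy here is an electronic energy at ωB97M-V/def2-TZVP on geometries from B3LYP-D3(BJ)/def2-SVP in the gas phase and a barrier is counted from the minimum at the reactant end of the path.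

Begin with a nitro group and a chlorine, on different ring positions: the barrier in electronic energy above the minimum at the reactant end of the path at ωB97M-V/def2-TZVP//B3LYP-D3(BJ)/def2-SVP in the gas phase for the 3-nitrophenyl member, 3.0 kcal/mol, and that for the 4-chlorophenyl member, 3.7 kcal/mol, are about the same. What happens when the chlorine stands elsewhere on the ring? The barrier in electronic energy above the minimum at the reactant end of the path at ωB97M-V/def2-TZVP//B3LYP-D3(BJ)/def2-SVP in the gas phase for the 3-chlorophenyl member, 3.4 kcal/mol, and that for the 2-chlorophenyl member, 4.1 kcal/mol, are about the same. And two fluorines against one nitro group? The barrier in electronic energy above the minimum at the reactant end of the path at ωB97M-V/def2-TZVP//B3LYP-D3(BJ)/def2-SVP in the gas phase for the 3,5-difluorophenyl member, 3.5 kcal/mol, and that for the 4-nitrophenyl member, 3.3 kcal/mol, are about the same. What of the dimethoxymethyl group, set beside the ring with five fluorines? The barrier in electronic energy above the minimum at the reactant end of the path at ωB97M-V/def2-TZVP//B3LYP-D3(BJ)/def2-SVP in the gas phase for the dimethoxymethyl member, 4.0 kcal/mol, and that for the pentafluorophenyl member, 4.0 kcal/mol, are about the same. One member remains, and for it the calculation gives a 3.6 kcal/mol barrier in electronic energy above the minimum at the reactant end of the path at ωB97M-V/def2-TZVP//B3LYP-D3(BJ)/def2-SVP in the gas phase for the 4-bromophenyl member. How wide is the whole spread? The nine members span a range of 1.1 kcal/mol between the lowest and the highest value of the barrier in electronic energy above the minimum at the reactant end of the path at ωB97M-V/def2-TZVP//B3LYP-D3(BJ)/def2-SVP in the gas phase in the series.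

Any further quantity needs its definition stated: bond orders are Wiberg bond orders in the IAO basis and charges are IAO charges, at B3LYP-D3(BJ)/def2-SVP. Where on the path does the saddle point lie? In the calculation, the transition state is early in all nine members.

Which other quantity changes from member to member alongside the barrier? Take one at a time, beginning on the atom that bears the varied group. What charge does C8 carry at the start of the path? The calculation sets the members out in rising order of the charge on C8 at the reactant end of the path: the dimethoxymethyl member, 0.00 e; the pentafluorophenyl member, 0.06 e, and the 3-nitrophenyl member, 0.07 e, and the 2-chlorophenyl member, 0.08 e, and the 3,5-difluorophenyl member, 0.08 e, and the 3-chlorophenyl member, 0.08 e, and the 4-bromophenyl member, 0.08 e, and the 4-chlorophenyl member, 0.08 e, and the 4-nitrophenyl member, 0.08 e, about the same. Can a line be drawn from those charges to the barriers? Across the series the barrier in electronic energy above the minimum at the reactant end of the path at ωB97M-V/def2-TZVP//B3LYP-D3(BJ)/def2-SVP in the gas phase shows no usable straight-line relation with the charge on C8 at the reactant end of the path.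

The sceptic then asks about the pair of atoms that bond, at the saddle point itself. Three members will serve, the three whose groups differ at the positions beside C8. The optimised saddle point has C8 with a charge of 0.07 e at the transition state of the dimethoxymethyl member and N9 with a charge of -0.34 e. Beside these stand C8 with a charge of 0.14 e at the transition state of the 2-chlorophenyl member and N9 with a charge of -0.35 e. The third pair is C8 with a charge of 0.11 e at the transition state of the pentafluorophenyl member and N9 with a charge of -0.33 e.

One question remains: what separates the two ends of the path, open chain and finished ring? Keep to the same three groups. The first stands at a reaction energy of -65.8 kcal/mol in electronic energy between the minima at the two ends of the path at ωB97M-V/def2-TZVP//B3LYP-D3(BJ)/def2-SVP in the gas phase for the dimethoxymethyl member. The second has a reaction energy of -61.0 kcal/mol in electronic energy between the minima at the two ends of the path at ωB97M-V/def2-TZVP//B3LYP-D3(BJ)/def2-SVP in the gas phase for the 2-chlorophenyl member. The third has a reaction energy of -66.8 kcal/mol in electronic energy between the minima at the two ends of the path at ωB97M-V/def2-TZVP//B3LYP-D3(BJ)/def2-SVP in the gas phase for the pentafluorophenyl member. And the structure drawn at the start has a reaction energy of -65.3 kcal/mol in electronic energy between the minima at the two ends of the path at ωB97M-V/def2-TZVP//B3LYP-D3(BJ)/def2-SVP in the gas phase for the 3-nitrophenyl member.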